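The bonds to be made in `C[C:1](=[O:6])[CH:2]=[C:5]=[O:9].Brc1ccc([C:8]#[CH:3])cc1>>C[c:1]1[o:6][c:8](-c2ccc(Br)cc2)[cH:3][c:5](=[O:9])[cH:2]1` are O6-C8 and C5-C3. Of bonds to be broken the drawing has none: each pair of atoms bonded on the left is still bonded on the right. As drawn, from left to right, this step is a [4+2] cycloaddition of an alpha-oxoketene with an alkyne to a 4H-pyran-4-one. The alpha-oxoketene on the left, `C[C:1](=[O:6])[CH:2]=[C:5]=[O:9]`, is a chain of four carbons. Its methyl group stands on C1, which carries the ketone oxygen O6 by a double bond and is joined by a single bond to C2. C2 bears one hydrogen and is doubly bonded to C5, the ketene carbon, and C5 is doubly bonded to O9. The alkyne, `[CH:3]#[C:8]c1ccc(Br)cc1`, has the triple bond C8-C3: C3 is the terminal carbon with its hydrogen, and C8 carries a benzene ring with a bromine para to the alkyne. The product, `C[c:1]1[cH:2][c:5](=[O:9])[cH:3][c:8](-c2ccc(Br)cc2)[o:6]1`, is built on one six-membered ring of O6, C1, C2, C5, C3 and C8, one oxygen and five carbons, with O9 on C5 as a carbonyl oxygen outside the ring. O6-C8 links the ketone oxygen of one molecule to the aryl-bearing carbon of the other, and C5-C3 links the ketene carbon to the terminal alkyne carbon. O6-C1 drops to a single bond, C2-C5 drops to a single bond, and C1-C2 rises to a double bond. C8-C3, a triple bond on the left, is a double bond on the right. The comparison is of electronic energies in the gas phase; each reaction energy is taken between the separate, relaxed molecules of the two sides; both levels are run on one set of geometries, from B3LYP-D3(BJ)/def2-SVP. This step's reaction energy reads -63.9 kcal/mol at B3LYP-D3(BJ)/def2-SVP and -55.7 kcal/mol at B3LYP-D3(BJ)/def2-TZVP, a shift of +8.2 kcal/mol. In this class, with 277 steps counted, the shift has a median of +7.7 kcal/mol, eight of ten from +7.0 kcal/mol to +8.8 kcal/mol; this step, one of those counted, lies inside that span. Given a further step of the class, add 7.7 kcal/mol to the value at B3LYP-D3(BJ)/def2-SVP, and the result estimates its reaction energy at B3LYP-D3(BJ)/def2-TZVP, give or take 1.1 kcal/mol (how far the span above reaches from its median); the margin is on the shift between the two levels alone, not on how accurate either level is. Applied to this step, the rule turns -63.9 kcal/mol into -56.2 kcal/mol (plus 7.7 kcal/mol), where B3LYP-D3(BJ)/def2-TZVP gives -55.7 kcal/mol; 0.5 kcal/mol apart, inside the margin.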